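`N#Cc1ccc([C@@:4]2(C(F)(F)F)[CH2:7][C:8](=O)[O:1]2)cc1`

A trifluoromethyl group and a phenyl ring with a cyano group para to C4 sit on C4, and the methylene carbon C7 stands next to C4. The carbon C8, on the far side of C7, carries a carbonyl oxygen. The step as drawn is `N#Cc1ccc([C@@:4]2(C(F)(F)F)[CH2:7][C:8](=O)[O:1]2)cc1>>N#Cc1ccc([C:4](C(F)(F)F)=[O:1])cc1.O=[C:8]=[CH2:7]`.

The step drawn here, read from left to right, is a [2+2] cycloreversion of a beta-lactone to a ketene and a carbonyl compound.

What is the molecule on the left? It is the single molecule `N#Cc1ccc([C@@:4]2(C(F)(F)F)[CH2:7][C:8](=O)[O:1]2)cc1`, and its lactone ring has four atoms. O1 links C4 to the carbonyl carbon C8, and C7 links C8 back to C4. C4 is the stereocentre of the drawing, with four different groups on it: O1, C7, the trifluoromethyl group and the aryl ring.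

What stands on the right? There are two molecules. One is the ketone `N#Cc1ccc([C:4](C(F)(F)F)=[O:1])cc1`, in which C4 is doubly bonded to O1 and still bears the trifluoromethyl group and the aryl ring. The other is ketene, `O=[C:8]=[CH2:7]`, whose methylene end is C7 and whose central carbon is C8.

Which bonds are gone? C7-C4 breaks and O1-C8 breaks. These are opposite edges of the ring, and each of the two product molecules comes from one of the remaining edges.

Which bonds are new? Every bond on the right joins atoms that are already bonded on the left. C4-O1 rises to a double bond, and C7-C8 rises to a double bond.

What else sits at the reacting carbons? C7 carries two hydrogens, and neither C4 nor C8 carries any. The stereocentre at C4 is gone in the ketone, where C4 has three neighbours.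

Each reaction energy is taken between the separate, relaxed molecules of the two sides; the geometries come from B3LYP-D3(BJ)/def2-SVP and stay the same at both levels; the energies are electronic, in the gas phase. From B3LYP-D3(BJ)/def2-SVP to B3LYP-D3(BJ)/def2-TZVP this step's reaction energy goes from 31.4 kcal/mol to 24.5 kcal/mol: the reaction energy shifts by -6.9 kcal/mol. Among the 167 steps counted for this class, the same change of level shifts the reaction energy by -5.9 kcal/mol in the median, by -7.3 kcal/mol to -5.4 kcal/mol in eight of ten; among those counted, this step lies inside that span. For a further step in this class, its reaction energy at B3LYP-D3(BJ)/def2-SVP less 5.9 kcal/mol stands for the one at B3LYP-D3(BJ)/def2-TZVP, with a margin of 1.4 kcal/mol (how far that span reaches from its median); the margin tells how well the one level can stand in for the other in this class, not how accurate either is. On this step: 31.4 kcal/mol less 5.9 kcal/mol gives 25.5 kcal/mol; at B3LYP-D3(BJ)/def2-TZVP the calculation gives 24.5 kcal/mol, a gap of 1.0 kcal/mol, inside the margin. This step's reaction energy is better taken from ωB97M-V/def2-TZVP, which on the same geometries gives +32.7 kcal/mol.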